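The ethyl member: `C[C:5](=[O:8])[CH:7]=[C:3]=[O:10].CC[C:9]#[CH:1]>>CC[c:9]1[o:8][c:5](C)[cH:7][c:3](=[O:10])[cH:1]1`

The trifluoromethyl member: `C[C:5](=[O:8])[CH:7]=[C:3]=[O:10].FC(F)(F)[C:9]#[CH:1]>>C[c:5]1[o:8][c:9](C(F)(F)F)[cH:1][c:3](=[O:10])[cH:7]1`

One class holds both reactions shown: taken from left to right as drawn, either one is a [4+2] cycloaddition of an alpha-oxoketene with an alkyne to a 4H-pyran-4-one.

One thing differs between the two drawings: the group on C9, ethyl in the ethyl member and trifluoromethyl in the trifluoromethyl member. Left-hand side, both members: two separate molecules. One is the alpha-oxoketene, an open chain in which C5 carries a methyl group and the carbonyl oxygen O8, C7 links C5 to the ketene carbon C3, and C3 carries O10. The other is a terminal alkyne with its triple bond C9-C1 and a hydrogen on C1. Right-hand side, both members: one molecule, built on a ring of six atoms running O8, C9, C1, C3, C7, C5. New on the right are two bonds, O8-C9 and C3-C1, and these close the ring. No pair of bonded atoms is taken apart. O8-C5 drops to a single bond, C7-C3 drops to a single bond, and C5-C7 rises to a double bond. C9-C1 is triple on the left and double on the right. Note for later: the changed group sits directly on C9, an atom whose bonds change, on both sides. On the left C9 is the inner alkyne carbon; on the right it is the ring carbon bonded to O8.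

Which member has the lower, that is the more negative, reaction energy is said only for differences above 1.0 kcal/mol; what is compared throughout is the reaction energy at B3LYP-D3(BJ)/def2-SVP in the gas phase; the structures of reactants and products were optimised once, at B3LYP-D3(BJ)/def2-SVP, and their harmonic frequencies come from that level too; right-hand side less left-hand side, taken between the separate, relaxed molecules of the two sides: that is either member's reaction energy; free energy is meant at 298.15 K, with each molecule as an ideal gas at 1 atm; where two molecules become one, the free motion of two is traded for vibration in one, and the entropy so lost puts the reaction energy in free energy above the electronic one. In electronic energy the ethyl member shows a reaction energy of -64.8 kcal/mol, the trifluoromethyl member one of -66.6 kcal/mol, so that the trifluoromethyl member lies 1.8 kcal/mol lower. Taken in free energy, the reaction energy is -45.3 kcal/mol in the ethyl member's case and -47.5 kcal/mol in the trifluoromethyl member's, so that the trifluoromethyl member lies 2.2 kcal/mol lower. The difference, the trifluoromethyl member's reaction energy less the ethyl member's, is what a formal exchange would cost or give: the trifluoromethyl member's reaction forwards together with the ethyl member's backwards. From electronic energy to free energy, +19.5 kcal/mol is the shift of the ethyl member's reaction energy and +19.1 kcal/mol that of the trifluoromethyl member's; the difference reads -1.8 kcal/mol in electronic energy and -2.2 kcal/mol in free energy and so changes by 0.4 kcal/mol. For this class the count runs over 333 pairs, which draw on 229 reactions: signs aside, the median is 18.8 kcal/mol for a reaction energy's shift and 0.5 kcal/mol for a difference's change, and 1.1 kcal/mol bounds the change in eight pairs out of ten; of 217 pairs with a lower member in electronic energy, that member is still the lower in free energy in 201, the other one in none, and the call is too close in 16; this pair was itself counted. If a further pair from the class is to be judged, the difference in electronic energy serves as the estimate in free energy, to within 1.1 kcal/mol eight times out of ten; in 201 of the 217 ranked pairs the lower member stays the same; the 0.5 kcal/mol of a difference compares with 18.8 kcal/mol for a reaction energy on its own: at least double; the counts compare one setting with the other and give no verdict on the harmonic treatment. Carried over unchanged, this pair's difference would be off by 0.4 kcal/mol, within the 1.1 kcal/mol allowed; in electronic energy as in free energy, the lower reaction energy belongs to the trifluoromethyl member.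

How often such an estimate holds was counted on some computed cases of the class; for further cases it may hold less often.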